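What has to be known here, and what can a drawing alone supply? The reaction as drawn is `O=c1[nH]c2cc(C(O)=O)c[n:6]c2[nH]c1=O.c1cc(ccc1F)[CH2:8][Br:5]>>c1(=O)c([nH]c2c([nH]1)[n+:6](cc(c2)C(O)=O)[CH2:8]c1ccc(F)cc1)=O.[Br-:5]`. What happens here is a displacement of halide from an alkyl halide by the ring nitrogen of a pyridine-type heteroarene.

The forecaster thought at once of two neutral molecules turning into a cation and an anion. It reasoned that nothing around them would stabilize that growing separation of charge. What does each partner bring to the barrier? The forecaster judged N6 a weak nucleophile, since the carboxylic acid group and the fused ring with its two amide carbonyls should drain its lone pair. That weakness should add to the barrier. The forecaster expected the benzylic carbon and the good bromide leaving group to offset this. It also thought that the polarized substrate could help the developing bromide charge electrostatically. How much does each of these effects weigh? The forecaster concluded with one figure for the barrier and one length for each changing bond. It reasoned that C8-Br5 should be stretched well past its normal length, since substantial ionization should mark the transition state. The forecaster reasoned that N6-C8 should remain noticeably longer than the final bond.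

The drawing itself settles only this much: N6-C8 forms and C8-Br5 breaks, and in the products N6 bears a positive charge beside a bromide anion. Three quantities now need answers: the height of the barrier and the two lengths at the transition state.

OrbMol v2 (a neural network potential) produced both energies and geometries. Gas-phase electronic energy is meant, counted from the isolated molecules, unless said otherwise.

How high, then, is the climb? The calculation yields a 33.4 kcal/mol barrier. The blind forecast of 21.0 kcal/mol for the barrier turned out 12.4 kcal/mol too low. The barrier rests on one initial conformer.

Next comes the bonding at the transition state. GFN2-xTB supplied the Wiberg bond orders and the charges. The saddle point carries a bond order of 0.47 for N6-C8 at the saddle alongside a bond order of 0.35 for C8-Br5.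

What distances go with those values? For the carbon-bromine bond, the optimised structures have a C8-Br5 distance of 1.96 Å at the path's start and C8-Br5 at 2.66 Å in the transition structure. The guess of 2.50 Å for C8-Br5 came out 0.16 Å too short.

One distance remains to be asked about, the one between the ring nitrogen and the benzylic carbon. The computed structures place N6-C8 at 1.50 Å at the path's end and N6-C8 at 1.87 Å in the transition structure. The forecast of 2.02 Å for N6-C8 lay 0.15 Å too long. The potential aims to copy ωB97M-V in def2-TZVPD.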